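Start with what sits on the reacting atoms in `CC[C:4]#[N+:8][CH2-:2].c1csc([C:3]#[CH:9])c1>>CC[C:4]1=[N:8][CH2:2][CH:9]=[C:3]1c1cccs1`. C4 carries an ethyl group and a triple bond to N8, and N8 holds the formal plus charge. C2 is the methylene end on N8, with the formal minus charge. On the alkyne, C3 carries a thienyl ring, and C9 is the terminal carbon with its hydrogen. As drawn, from left to right, this step is a 1,3-dipolar cycloaddition of a nitrile ylide to an alkyne. The two new bonds are C4-C3 and C2-C9. The product holds a five-membered ring, and C3-C9 and C4-N8 are double bonds in it.

The forecaster reasoned that the dipole was very reactive and C2 strongly nucleophilic. The forecaster expected the thienyl group to polarize the alkyne and make C9 the electrophilic end. That end should pair with C2, and C3 should pair with the electrophilic C4. It expected the ethyl group on C4 to slow the dipole slightly. It also expected the thienyl group on C3 to add a small cost at the forming bond. The forecaster concluded that the barrier would sit somewhat above that of the bare parent pair.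

For the whole step the forecaster reasoned that two strong sigma bonds would be won while the charge separation of the ylide was quenched. It expected the ring double bond to be conjugated with the imine and the thienyl ring, and it judged that an alkyne partner would release much more energy than an alkene.

How high is the climb? The convention comes first: unless something else is named, barriers are counted from the separated molecules and given in electronic energy, in the gas phase, at ωB97M-V/def2-TZVP//B3LYP-D3(BJ)/def2-SVP. With that settled, the calculation finds a barrier of 7.0 kcal/mol in electronic energy above the separated molecules at ωB97M-V/def2-TZVP//B3LYP-D3(BJ)/def2-SVP in the gas phase. The blind forecast of 7.0 kcal/mol for the barrier in electronic energy above the separated molecules at ωB97M-V/def2-TZVP//B3LYP-D3(BJ)/def2-SVP in the gas phase came out exactly right, which counts as a hit.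

Now keep the structures and change the method: the barrier in electronic energy above the separated molecules in the gas phase, always with the saddle point and the minima on both sides as optimised at B3LYP-D3(BJ)/def2-SVP, comes to 3.9 kcal/mol at B3LYP-D3(BJ)/def2-SVP, 6.2 kcal/mol at M06-2X/6-311+G(d,p), 6.2 kcal/mol at ωB97X-D/def2-SVP and 7.0 kcal/mol at ωB97M-V/def2-TZVP. With B3LYP-D3(BJ)/def2-SVP as the reference, M06-2X/6-311+G(d,p)//B3LYP-D3(BJ)/def2-SVP gives a barrier, counted from the separated molecules, that is 2.3 kcal/mol higher, in electronic energy in the gas phase. In the same comparison, with B3LYP-D3(BJ)/def2-SVP as the reference, ωB97X-D/def2-SVP//B3LYP-D3(BJ)/def2-SVP gives a barrier, counted from the separated molecules, that is 2.3 kcal/mol higher, in electronic energy in the gas phase.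

What happens once a solvent is switched on? The barrier, counted from the separated molecules, rises by 1.8 kcal/mol on the way from the gas phase into a conductor-like polarizable continuum model of acetonitrile, at B3LYP-D3(BJ)/def2-SVP, in electronic energy, and the barrier, counted from the separated molecules, rises by 1.9 kcal/mol on the way from the gas phase into the SMD (solvation model based on density) continuum model of acetonitrile, at B3LYP-D3(BJ)/def2-SVP, in electronic energy. Changing to the other solvent, the barrier, counted from the separated molecules, moves by 1.0 kcal/mol on the way from the gas phase into a conductor-like polarizable continuum model of toluene, at B3LYP-D3(BJ)/def2-SVP, in electronic energy: the two values count as about the same, and the barrier, counted from the separated molecules, rises by 1.5 kcal/mol on the way from the gas phase into the SMD (solvation model based on density) continuum model of toluene, at B3LYP-D3(BJ)/def2-SVP, in electronic energy.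

That leaves where the step leads. The step ends with a reaction energy that comes to -91.6 kcal/mol in electronic energy between the minima at the two ends of the path at ωB97M-V/def2-TZVP//B3LYP-D3(BJ)/def2-SVP in the gas phase. The geometry's own method gives a reaction energy that comes to -86.3 kcal/mol in electronic energy between the minima at the two ends of the path at B3LYP-D3(BJ)/def2-SVP in the gas phase. The step also has a reaction energy that comes to -96.8 kcal/mol in electronic energy between the separate, relaxed molecules of the two sides at ωB97M-V/def2-TZVP//B3LYP-D3(BJ)/def2-SVP in the gas phase. The blind forecast of -78.0 kcal/mol for the reaction energy in electronic energy between the separate, relaxed molecules of the two sides at ωB97M-V/def2-TZVP//B3LYP-D3(BJ)/def2-SVP in the gas phase came out 18.8 kcal/mol too high.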